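In `CC[N+:8](=[CH2:4])[O-:9].CS(=O)(=O)[C:1]#[N:7]>>CC[N:8]1[CH2:4][N:7]=[C:1](S(C)(=O)=O)[O:9]1`, the bonds that have to be made are C4-N7 and O9-C1, and the multiple bonds that have to open are C4-N8 and N7-C1. The step drawn here, read from left to right, is a 1,3-dipolar cycloaddition of a nitrone to a nitrile.

On the left stand two molecules. The nitrone `[CH2:4]=[N+:8]([O-:9])CC` has a methylene end, C4, double-bonded to N8, and O9 singly bonded to N8; as drawn, N8 carries a formal positive charge and O9 a formal negative one. The nitrile `CS(=O)(=O)[C:1]#[N:7]` is methanesulfonyl cyanide, in which C1 is triple-bonded to N7 and singly bonded to the sulfur of the sulfonyl group. On the right stands one molecule, `CC[N:8]1[CH2:4][N:7]=[C:1](S(C)(=O)=O)[O:9]1`, with no formal charge on any atom. It contains a ring of five atoms, running N8, C4, N7, C1, O9 and back to N8. C4-N7 joins the methylene end of the nitrone to the nitrogen of the nitrile, and O9-C1 joins the nitrone oxygen to the nitrile carbon. C4-N8 drops to a single bond. N7-C1, triple in the nitrile, is a double bond in the ring. N8 bears the ethyl group, C1 bears the methylsulfonyl group, and C4 bears two hydrogens.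

A reaction energy is the difference between the separate, relaxed molecules of the two sides; the energies are electronic, in the gas phase; the geometries come from B3LYP-D3(BJ)/def2-SVP and stay the same at both levels. This step's reaction energy is -28.2 kcal/mol at B3LYP/def2-SVP and -35.1 kcal/mol at B3LYP-D3(BJ)/def2-SVP; the shift is -6.9 kcal/mol. Over 67 counted steps of this class, shifts run from -6.9 kcal/mol to -4.8 kcal/mol in eight cases of ten, with a median of -5.8 kcal/mol; this step, one of those counted, lies at the lower end of that span. As to a further step of the class, the reaction energy at B3LYP-D3(BJ)/def2-SVP is estimated as the one at B3LYP/def2-SVP less 5.8 kcal/mol, usually to within 1.1 kcal/mol, as far as that span reaches from the median; the margin tells how well the one level can stand in for the other in this class, not how accurate either is. Applied to this step, the rule turns -28.2 kcal/mol into -34.0 kcal/mol (less 5.8 kcal/mol); the value computed at B3LYP-D3(BJ)/def2-SVP is -35.1 kcal/mol; 1.1 kcal/mol apart, inside the margin.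

How often such an estimate holds was counted on some computed cases of the class; for further cases it may hold less often.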